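Which bonds change in `CC[n:5]1[n:6][c:4](-c2cccnc2)[o:9][c:2]1=O>>CC[N-:5][N+:6]#[C:4]c1cccnc1.O=[C:2]=[O:9]`, and what does each reacting atom carry on each side?

Two bonds have to break, C4-O9 and N5-C2, and no bond has to be made between atoms that were apart. The step drawn here, read from left to right, is a loss of carbon dioxide from a 1,3,4-oxadiazol-2(3H)-one to a nitrile imine. On the left stands one molecule, built on a five-membered ring that runs N5, N6, C4, O9, C2 and back to N5. N5 carries an ethyl group. C4 carries a pyridine ring, joined through a carbon with one further carbon between it and the pyridine nitrogen. C2 carries an exocyclic oxygen through a double bond. N6 carries no substituent. On the right stand two molecules, and the five-membered ring is gone. One is carbon dioxide, made of C2, O9 and the exocyclic oxygen, with C2-O9 drawn as a double bond. The other is an open chain: the ethyl group, N5, N6, C4 and the pyridine ring. In that chain N5 bears a formal negative charge and N6 a formal positive charge, and C4-N6 is drawn as a triple bond. C4 has two neighbours there, N6 and the pyridine carbon.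

The geometries come from B3LYP-D3(BJ)/def2-SVP and stay the same at both levels; the energies are electronic, in the gas phase; each reaction energy is taken between the separate, relaxed molecules of the two sides. At M06-2X/def2-TZVP this step's reaction energy is 51.2 kcal/mol; at ωB97M-V/def2-TZVP it is 52.9 kcal/mol: a shift of +1.7 kcal/mol. Among the 111 steps counted for this class, the same change of level shifts the reaction energy by +2.5 kcal/mol in the median, by +1.6 kcal/mol to +3.8 kcal/mol in eight of ten; this step is among those counted and lies inside that span. On a further step of the class, add 2.5 kcal/mol to its reaction energy at M06-2X/def2-TZVP to estimate the one at ωB97M-V/def2-TZVP, allowing 1.3 kcal/mol, that span's farthest reach from its median; the margin tells how well the one level can stand in for the other in this class, not how accurate either is. On this step: 51.2 kcal/mol plus 2.5 kcal/mol gives 53.7 kcal/mol; the calculation at ωB97M-V/def2-TZVP has 52.9 kcal/mol; the difference, 0.8 kcal/mol, is inside the margin.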